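Let us read the two structures before we look at any number. The hydrogen member is `C=[CH:2][C:3](=O)/[CH:9]=[CH:6]\N`, the methyl member `C=[C:2](C)[C:3](=O)/[CH:9]=[CH:6]\N`. In both reactants C2 is an alkene carbon bonded to the carbonyl carbon C3. C3 is bonded to C9, and C9 is double-bonded to C6, which bears the amino group. Now the products, `C=[CH:2][C@@H:6](N)[CH:9]=[C:3]=O` and `C=[C:2](C)[C@H:6](N)[CH:9]=[C:3]=O`. What has changed? C3-C2 breaks and C6-C2 forms. C3-C9 rises to a double bond and C9-C6 drops to a single bond. The four reacting atoms C2, C3, C9 and C6 form a ring of four at the saddle point.

Where does the one change sit? On C2 itself, the atom that gives up one bond and takes on another. There stands a hydrogen in one member and a methyl group in the other.

What would you guess from the structures alone? The forecaster pictured C2 at the saddle point as bridging C3 and C6. It reasoned that such a carbon would take on some radical and some cationic character. A methyl group on that carbon should stabilise it. The forecaster thought that the tight bridging arrangement would work against the methyl group. It expected the push from the reaction energy to be almost unchanged, so the difference should arise at the saddle point. The forecaster concluded that the electronic help would outweigh the cost.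

Before any energy, the convention: energies are given in electronic energy at B3LYP-D3/TZVP in the gas phase, unless something else is named, and a barrier is counted from the reactant as the data set optimised it on its own. The energies are the RGD1 data set's own, at B3LYP-D3/TZVP; the set assigned each saddle point to its reaction with a trained classifier and reports no path followed from any of them at a DFT level; bond orders and charges are ours, at B3LYP-D3(BJ)/def2-SVP on the data set's geometries.

How do the two barriers stand? The calculation gives this result: the barrier in electronic energy at B3LYP-D3/TZVP in the gas phase (above the reactant as the data set optimised it on its own) of the methyl member lies 3.1 kcal/mol below that of the hydrogen member. On which member it is: the blind forecast that the methyl member would have the lower barrier holds: the barrier in electronic energy at B3LYP-D3/TZVP in the gas phase (above the reactant as the data set optimised it on its own) for the methyl member, 70.3 kcal/mol, is lower than that for the hydrogen member, 73.4 kcal/mol. On the size of the gap: the blind forecast of 2.0 kcal/mol for the gap by which the methyl member would lie below the other, both barriers taken in electronic energy at B3LYP-D3/TZVP in the gas phase (above the reactant as the data set optimised it on its own), came out 1.1 kcal/mol too small, which counts as a hit.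

Now set the two saddle points side by side, and judge for yourself what you see. A word on the measure: the bond orders are of Wiberg's kind, in the IAO basis, at B3LYP-D3(BJ)/def2-SVP on the data set's geometries. The methyl group sits on C2, and both changing bonds hold C2. Take the breaking bond: the share of its change in bond order that C3-C2 has made at the transition state of the hydrogen member, 47%, and that at the transition state of the methyl member, 51%, are about the same. Then the forming bond: the share of its change in bond order that C6-C2 has made at the transition state of the hydrogen member, 45%, and the share of its change in bond order that C2-C6 has made at the transition state of the methyl member, 47%, are about the same. How evenly do the two bonds change? The calculation finds that the synchronicity at the transition state of the hydrogen member, 0.99, and that at the transition state of the methyl member, 0.95, are about the same. On the average of the two bonds, the mean share of their change in bond order that the two forming and breaking bonds have made at the transition state of the hydrogen member, 46%, and that at the transition state of the methyl member, 49%, are about the same. On the position of the saddle point, the transition state is central in both members. And the product side? The calculation finds that the reaction energy in electronic energy at B3LYP-D3/TZVP in the gas phase (between the molecules of the two sides, each as the data set optimised it on its own) for the hydrogen member, 24.6 kcal/mol, and that for the methyl member, 24.1 kcal/mol, are about the same.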